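At the reactant end of the path, before any bond has started to change, the step stands as `COC(=O)[C@@:2]12[C@H](c3cccs3)C[C@@H:8]([CH:7]=[CH:9]1)[O:4][C:6]2=O>>COC(=O)[C:2]1=[CH:9][CH:7]=[CH:8]C[C@H]1c1cccs1.O=[C:6]=[O:4]`. As drawn, from left to right, this step is a retro-Diels-Alder loss of carbon dioxide from the bicyclic adduct of a 2-pyrone and an alkene. The reactant `COC(=O)[C@:2]12[CH:9]=[CH:7][C@H:8](C[C@H]1c1cccs1)[O:4][C:6]2=O` is a bridged bicyclic lactone with C2 and C8 as its two bridgeheads, joined by three bridges of two atoms each. One bridge is the double bond C9-C7, with C9 bound to C2 and C7 bound to C8. The second is the lactone bridge, which runs from C2 through the carbonyl carbon C6 and the ring oxygen O4 to C8. The third holds two saturated carbons: the one bound to C2 carries a thienyl group, attached through the ring carbon next to sulfur, and the one bound to C8 is a methylene group. Any two bridges close a six-membered ring with the bridgeheads, so the skeleton contains three such rings.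

The reacting atoms carry different groups. C2 has no hydrogen: its four bonds go to C6, C9, the thienyl-bearing carbon and the carbonyl carbon of a methyl ester group. C8 carries one hydrogen and is also bound to O4, C7 and the methylene carbon. C9 and C7 carry one hydrogen each, and C6 carries its carbonyl oxygen.

Two bonds break as drawn, C2-C6 and C8-O4, and no new bond joins atoms that were apart. C6 and O4 leave as `O=[C:6]=[O:4]`, in which O4-C6 rises to a double bond and the carbonyl oxygen of C6 is the other oxygen. In the carbon ring left behind, C2-C9 rises to a double bond, C7-C8 rises to a double bond, and C9-C7 drops to a single bond. That ring is the cyclohexadiene `COC(=O)[C:2]1=[CH:9][CH:7]=[CH:8]C[C@H]1c1cccs1`, which runs through C2, C9, C7, C8, the methylene carbon and the thienyl-bearing carbon. The methyl ester group stays on C2, now an end of the diene, and the thienyl-bearing carbon stays next to C2. The transition state has the s-cis shape: the oxygen of the non-reacting carbonyl group on C2 stands on the same side of its bond to C2 as the forming double bond C2-C9.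

A bond's progress is the share made of its change in Wiberg bond order from end to end of the path; the energies, electronic, in the gas phase, at B3LYP-D3(BJ)/def2-SVP, count from the minimum at the reactant end of the path. This step's barrier is 30.1 kcal/mol and its reaction energy -14.1 kcal/mol. The saddle point has C2-C6 at 1.82 Å (bond order 0.56) and C8-O4 at 2.16 Å (bond order 0.27). 54%: so far, on the mean, the two breaking bonds have come at the saddle point; over 246 steps of the class, computed alike, the median is 54%, and the middle eight tenths run from 53% to 55%: this step lies at that median. These steps split at their median reaction energy, -9.5 kcal/mol: the more downhill half has its saddle points at a median of 54%, the other half at 54%: within a point of each other: in this class the two halves do not part; this step is of the more downhill half. Beside two other classes computed alike, from the most downhill on, each with its median reaction energy and the median of how far the bonds have come at its saddle points: 69 steps of the kind a 1,3-dipolar cycloaddition of a nitrile oxide to a nitrile: -52.6 kcal/mol, 21%; this step's own class, 246 steps: -9.5 kcal/mol, 54%; 56 steps of the kind a 1,2-shift of silicon from carbon to oxygen in an acylsilane: +31.7 kcal/mol, 53%. Over the steps of this step's class the bond in C2-C6's place is the further along at the saddle point in 0 of every 100, the one in C8-O4's place in 100; in 0 the two are level or no call can be made; in this step C8-O4 is the further along. Within one point of the median of this step's class: there lie eight of ten or more of its steps, and so much a next step of the class has to allow for.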